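`COC(=O)[C:1]#[N+:2][N-:5]C.C1COC([C:6]#[N:9])O1`

The ring of atoms in which the bonds change runs through C1, N2, N5, C6 and N9 of the reaction `COC(=O)[C:1]#[N+:2][N-:5]C.C1COC([C:6]#[N:9])O1>>COC(=O)[c:1]1[n:2][n:5](C)[c:6](C2OCCO2)[n:9]1`. The step drawn here, read from left to right, is a 1,3-dipolar cycloaddition of a nitrile imine to a nitrile.

The nitrile imine `C[N-:5][N+:2]#[C:1]C(=O)OC` brings three of these atoms as an open chain. C1 is joined to N2 by a triple bond, N2 carries the formal positive charge and is bonded to N5, and N5 carries the formal negative charge. The nitrile `[N:9]#[C:6]C1OCCO1` brings the other two atoms, C6 and N9, which are joined by a triple bond. At the saddle point the reacting atoms form a ring of five atoms.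

The groups at these atoms can be read directly from the structures. C1 bears a methyl ester group, attached through its carbonyl carbon. N5 bears a methyl group. N2 bears no substituent and is linked only to C1 and N5. C6 bears a dioxolane ring, a saturated ring of three carbons and two oxygens. This ring is attached through the carbon that stands between its two oxygens, an acetal carbon, and that carbon is the direct neighbour of C6. N9 is the bare nitrogen end of the nitrile and bears no substituent.

Two bonds form. The new bond C1-N9 joins the carbon end of the nitrile imine to the nitrogen of the nitrile, and the new bond N5-C6 joins the nitrogen end of the nitrile imine to the nitrile carbon. No bond breaks. C1-N2 drops to a double bond, and N9-C6 drops to a double bond. N2 and N5 remain bonded to each other.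

The product `COC(=O)[c:1]1[n:9][c:6](C2OCCO2)[n:5](C)[n:2]1` is drawn without formal charges. Its ring holds two carbons and three nitrogens, with C1 standing between N2 and N9 and C6 standing between N5 and N9. The ester group stays on C1, the methyl group on N5 and the dioxolane ring on C6, and N2 and N9 remain free of substituents.

A bond's progress is the share made of its change in Wiberg bond order from end to end of the path; the energies, electronic, in the gas phase, at B3LYP-D3(BJ)/def2-SVP, count from the complex of the two partners. This step's barrier is 12.2 kcal/mol and its reaction energy -76.0 kcal/mol. The saddle point in numbers: C1-N9 2.19 Å (bond order 0.24) and N5-C6 2.27 Å (bond order 0.20). On the mean the two forming bonds have come 17% of their way at the saddle point; the 47 steps of its class computed alike show a median of 17%, eight of ten between 15% and 18%: this step lies at that median. Up to a reaction energy of -78.0 kcal/mol, their median, these steps make up the more downhill half, with saddle points at a median of 17%; the other half at 17%: within a point of each other: in this class the two halves do not part; this step is of the less downhill half. Beside two other classes computed alike, from the most downhill on, each with its median reaction energy and the median of how far the bonds have come at its saddle points: this step's class, 47 steps: -78.0 kcal/mol, 17%; a [2+2] cycloaddition of a ketene with an alkene to a cyclobutanone, 53 steps: -28.4 kcal/mol, 41%; an uncatalysed transfer of two hydrogens from an alcohol to a carbonyl group, 93 steps: +5.8 kcal/mol, 51%. Within 2 points of the median of this step's class: there lie eight of ten or more of its steps, and so much a next step of the class has to allow for.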